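`O=[C:3]([CH3:6])[N-:9][O:7][C:5](=O)c1ccc(F)cc1`

Notes to self, one step only. C3 is a carbonyl carbon that holds the methyl carbon C6 and the nitrogen N9. N9 carries the formal negative charge and is bonded to O7, and O7 is bonded to C5, the carbonyl carbon of a benzoyl group with fluorine on its ring.

The step as drawn: `O=[C:3]([CH3:6])[N-:9][O:7][C:5](=O)c1ccc(F)cc1>>O=[C:3]=[N:9][CH3:6].O=[C:5](c1ccc(F)cc1)[O-:7]`.

The step drawn here, read from left to right, is a Lossen rearrangement of an O-acyl hydroxamate anion to an isocyanate and a carboxylate ion.

Reading across the arrow: C6-N9 forms, C6-C3 breaks, N9-O7 breaks. That makes one bond formed and two broken. C3-N9 rises to a double bond. On the right, C3 stands between its oxygen and N9, C6 is the methyl carbon on N9, and O7 stays on C5 as an oxygen of the carboxylate ion, with the negative charge drawn on O7.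

Three things are open for me: where the transition state lies on the path, how high it stands, and in what sequence these bonds change.

Housekeeping before any numbers: energies are given in electronic energy at B3LYP-D3(BJ)/ma-def2-SVP (with p functions on hydrogen) in a conductor-like polarizable continuum model of water, unless something else is named, and a barrier is counted from the minimum at the reactant end of the path; the geometries were optimised in that medium too. By bond order is meant the Wiberg bond order in the IAO basis, by charge the IAO charge.

Now along the path, from the reactant end. Watch C6, N9 and O7 at this point: 4% into the stretch of the path in which the bonds change, the electronic energy at B3LYP-D3(BJ)/ma-def2-SVP (with p functions on hydrogen) in a conductor-like polarizable continuum model of water stands at 11.4 kcal/mol above the minimum at the reactant end of the path; C6-N9 is 2.35 Å long (bond order 0.03), C6-C3 is 1.55 Å long (0.94), N9-O7 is 1.66 Å long (0.78).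

Where does the transition state lie? The transition state comes at 45% of the stretch of the path in which the bonds change.

How high is it? The calculation finds a barrier in electronic energy above the minimum at the reactant end of the path at B3LYP-D3(BJ)/ma-def2-SVP (with p functions on hydrogen) in a conductor-like polarizable continuum model of water that comes to 27.7 kcal/mol. Beside it stands a barrier in electronic energy above the minimum at the reactant end of the path at ωB97M-V/def2-TZVP//B3LYP-D3(BJ)/ma-def2-SVP (with p functions on hydrogen) in a conductor-like polarizable continuum model of water that comes to 29.0 kcal/mol.

How far have the three bonds come at the transition state, taken as a group? The three forming and breaking bonds have made 50% of their change in bond order at the transition state, on average: by that measure (under 40% early, over 60% late) it is central; where it lies on the way, in per cent of the stretch, is another measure.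

Which has come further there, N9-O7 or C6-N9, and how does C6-C3 compare with N9-O7? N9-O7 is further along than C6-N9 at the transition state, and at the transition state, C6-C3 is less advanced than N9-O7.

And do the bonds change together or one after the other? Along the path N9-O7 changes before C6-N9, and along the path C6-C3 lags behind N9-O7. Bond by bond along the stretch, N9-O7 is half changed at 32% of the stretch of the path in which the bonds change, C6-C3 is half changed at 50% of that stretch, and C6-N9 is half changed at 56% of that stretch. Along the path the bonds change in one stage.

Then look again at N9 and its neighbours: 99% into the stretch of the path in which the bonds change, the electronic energy at B3LYP-D3(BJ)/ma-def2-SVP (with p functions on hydrogen) in a conductor-like polarizable continuum model of water stands at 12.2 kcal/mol below the minimum at the reactant end of the path; C6-N9 is 1.51 Å long (bond order 0.91), C6-C3 is 2.12 Å long (0.06), N9-O7 is 2.70 Å long (0.01). At 99% of that stretch the path is not yet at its end: the energy there lies 22.3 kcal/mol above the minimum at the product end of the path. The step comes out with a reaction energy of -34.5 kcal/mol in electronic energy between the minima at the two ends of the path at B3LYP-D3(BJ)/ma-def2-SVP (with p functions on hydrogen) in a conductor-like polarizable continuum model of water.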